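`[RhH:4]<-1(<-[P](C2CCCCC2)(C2CCCCC2)C2CCCCC2)(<-[CH2:1]=[CH:2]1[C@@H]1Sc2ccccc2C(C1)=O)(<-[C-:5]#[O+])<-[C-]#[O+]`

Both sides of this step carry the same core, a benzene ring fused to a sulfur ring with its ketone, and no bond in that core changes. The ring carbon beside sulfur stays attached to C2 throughout, and the cyclohexyl groups ride along on phosphorus. Here is the step, from a rhodium hydride holding an alkene side-on to a rhodium alkyl: `[RhH:4]<-1(<-[P](C2CCCCC2)(C2CCCCC2)C2CCCCC2)(<-[CH2:1]=[CH:2]1[C@@H]1Sc2ccccc2C(C1)=O)(<-[C-:5]#[O+])<-[C-]#[O+]>>[Rh:4](<-[C-:5]#[O+])(<-[C-]#[O+])([C@@H:2]([CH3:1])[C@H]1CC(c2ccccc2S1)=O)<-[P](C1CCCCC1)(C1CCCCC1)C1CCCCC1`.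

The step is an insertion of an alkene into a rhodium-hydrogen bond that gives the branched alkyl. In the starting complex Rh4 carries tricyclohexylphosphine and two carbon monoxide ligands. Beside those ligands sits the alkene, with C1 as its terminal carbon and C2 as the carbon carrying the ring. In the drawing C1-H4 forms while Rh4-H4 and Rh4-C1 break. At the end C2 alone holds the metal, C1 has become a methyl group, and the phosphine and both carbonyls remain on Rh4. Behind structures and energies stands a neural network potential, OrbMol v2.

The drawing leaves a few things open. How is the alkene turned at the start? The alkene starts turned across the bond from Rh4 to H4 and must line up on the way. How many ways of setting the ligands around Rh4 did the calculation cover? One arrangement of the ligands was computed. How far along is the hydrogen on its way from metal to carbon? Rh4-H4 is 1.56 Å in the reactant form and 1.63 Å in the transition structure. C1-H4 passes from 1.52 Å in the transition structure to 1.09 Å in the product form. The angle C2-Rh4-H4 measures 74° at the saddle point. What happens to the link between the alkene carbons? In the reactant form C2-C1 is 1.39 Å, at the saddle point 1.43 Å, in the product form 1.53 Å. How does the metal hold those carbons at the top of the step? At the transition state Rh4-C1 measures 2.25 Å, and at the saddle point Rh4-C2 measures 2.15 Å. What does a carbonyl on the metal do meanwhile, taking C5 as the example? Rh4-C5 is 1.93 Å in the reactant form and 1.89 Å at the transition state.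

Now the energies. OrbMol v2 imitates ωB97M-V/def2-TZVPD, and a small network trained at this level on similar steps corrected its electronic energies. The electronic energies include no zero-point energy, and a hydrogen moves in this step. Numbers mean gas-phase electronic energy, counted from the starting minimum. This step has a barrier that comes to 16.7 kcal/mol. The barrier comes from one initial conformer. Counted from the start, the final form is 14.3 kcal/mol lower. The profile also gives 31.0 kcal/mol for the reverse step.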